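The two reactants are `C[CH:8]=[O:1]` and `N[O:7][CH2:5][CH3:6]`. In the aldehyde, C8 carries a methyl group and a hydrogen and is doubly bonded to O1. In the second molecule, O7 carries an amino group on one side and an ethyl group on the other: C5 is the methylene carbon attached to O7, and C6 is the terminal carbon that bears H6. The products are `[CH2:6]=[CH2:5]` and `C[CH:8]([OH:1])[O:7]N`. Reading one side against the other gives the changes. O7-C8 forms and H6-O1 forms. C6-H6 breaks and C5-O7 breaks. The carbonyl bond C8-O1 drops to a single bond, and C5-C6 rises to a double bond. The reacting atoms O1, H6, C6, C5, O7 and C8 close a ring of six atoms at the transition state.

From the structures alone, the forecaster reasoned that a saturated ethyl chain should be a poor source of hydrogen for such a transfer. It reasoned that the carbon-hydrogen bond to be given up has nothing next to it to help, and that the new alkene would gain no conjugation. The amino group on O7 and the methyl group on C8 were expected to alter this only slightly, so the forecaster expected a demanding climb. On the sequence, the forecaster argued that O7 could start to bind C8 while the ethyl chain is still whole. It thought that the bond from C5 to O7 would give way only once the hydrogen transfer had gone some distance. With one heavy-atom change running in front and one trailing, the forecaster expected a saddle point near the middle of the path. It expected a single passage over one saddle, and it expected no intermediate hidden on the way.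

Two conventions are needed for following the path. On energies, barriers are counted from the complex of the two partners; unless something else is named they are given in electronic energy, in the gas phase, at B3LYP-D3(BJ)/def2-SVP. On the bonds, by bond order is meant the Wiberg bond order in the IAO basis, by charge the IAO charge.

The place to begin is the reactant end, where the quantities to inspect are the two contacts across the gap between the molecules and the two bonds of the ethyl chain that must go: 2% into the stretch of the path in which the bonds change, the electronic energy at B3LYP-D3(BJ)/def2-SVP in the gas phase stands at 11.3 kcal/mol above the complex of the two partners; O7-C8 is 2.21 Å long (bond order 0.13), H6-O1 is 1.97 Å long (0.03), C6-H6 is 1.10 Å long (0.92), C5-O7 is 1.44 Å long (0.94).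

The next thing to look at is the top of the profile and what the same four bonds look like there. As to its place, the transition state lies at 66% of the stretch of the path in which the bonds change. At the saddle point H6 stands between C6 and O1, and the ring of six atoms can be inspected bond by bond: 66% into the stretch of the path in which the bonds change, the electronic energy at B3LYP-D3(BJ)/def2-SVP in the gas phase stands at 53.5 kcal/mol above the complex of the two partners; O7-C8 is 1.62 Å long (bond order 0.65), H6-O1 is 1.32 Å long (0.36), C6-H6 is 1.33 Å long (0.50), C5-O7 is 1.89 Å long (0.44). The guess that C5-O7 would trail the hydrogen transfer does not hold at the saddle point, where C5-O7 has lost more bond order than C6-H6.

Concerning the character of that saddle point, the blind forecast that the transition state would be central holds: judged by how far the bond changes have come, the transition state is central. The forecast that the path would run in one stage holds: along the path the bonds change in one stage. For the sequence of the two heavy-atom changes, the forecast that O7-C8 would change before C5-O7 along the path has the numbers leaning for it: they put O7-C8 ahead, though not by enough on every measure for a firm call.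

What remains is the height of the climb. The path's own summit corresponds to a 53.5 kcal/mol barrier in electronic energy above the complex of the two partners at B3LYP-D3(BJ)/def2-SVP in the gas phase. A single-point energy on the same geometries yields a 57.0 kcal/mol barrier in electronic energy above the complex of the two partners at ωB97M-V/def2-TZVP//B3LYP-D3(BJ)/def2-SVP in the gas phase. Set against the first of these two values, the blind forecast of 45.0 kcal/mol for the barrier in electronic energy above the complex of the two partners at B3LYP-D3(BJ)/def2-SVP in the gas phase lies 8.5 kcal/mol under the calculated value.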